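Let us put the two reactants on the board, `C[C:2](O)=[O:5]` and `N[CH:3]=[CH2:6]`, and read what sits where. C2 is the carbonyl carbon of the acid; it carries a methyl group, a hydroxyl group and the doubly bonded O5. In the other reactant C3 carries the amino group and one hydrogen, and C6 is the terminal methylene carbon. The product is `C[C:2]1(O)[O:5][CH2:6][CH:3]1N`, a ring of four atoms made of C2, O5, C6 and C3. Two new bonds are needed. C2-C3 forms and O5-C6 forms. C3-C6 drops to a single bond, and C2-O5 drops to a single bond as well. The reacting atoms are the same four that make up the product ring, so the saddle point has a ring of four atoms too.

What would one say from the drawing alone? The forecaster reasoned that the amino group pushes electron density onto the terminal carbon. It reasoned that this carbon would pair best with the carbonyl carbon, whereas here it would have to bond to the oxygen. The forecaster concluded that any push-pull help would be largely wasted, so that the step should behave like an unassisted four-centre addition. The forecaster thought that the hydroxyl group tempers the electrophilicity of the carbonyl carbon. It therefore expected a demanding climb. On geometry, the forecaster argued that the carbon termini hold the bulk of the frontier orbital density. It thought that the lone pair of the amino group would support the partial carbon-carbon bond. The forecaster expected the carbon-carbon contact to be the tighter and more developed of the two, and expected the oxygen-carbon contact to be the longer one.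

Now we look at the saddle point itself. The calculation gives C2-C3 at 1.99 Å and O5-C6 at 1.96 Å at the transition state. For the carbon-carbon contact, the forecast of 2.05 Å for C2-C3 came out 0.06 Å too long, which counts as a hit. For the oxygen-carbon contact, the forecast of 2.15 Å for O5-C6 came out 0.19 Å too long.

How far has each bond come? A word on terms: by bond order is meant the Wiberg bond order in the IAO basis, by charge the IAO charge, at B3LYP-D3(BJ)/def2-SVP on the data set's geometries. The calculation gives a bond order of 0.41 for C2-C3 at the transition state and a bond order of 0.35 for O5-C6. For the other two bonds of the ring it gives a bond order of 1.26 for C3-C6 and a bond order of 1.19 for C2-O5. As shares of the whole change, C2-C3 has made 44% of its change in bond order, and O5-C6 has made 37% of its change in bond order. On the two forming bonds set side by side: the blind forecast that C2-C3 would be further along than O5-C6 at the transition state has the numbers leaning in its favour: they put C2-C3 ahead in bond order, though not by enough on every measure for a firm call. The calculation also gives a synchronicity of 0.91 at the transition state. On where the saddle point stands between the two sides: this is a central transition state.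

How is the charge spread over the four ring atoms there? On the carbonyl pair the calculation puts 0.55 e on C2 at the transition state and -0.60 e on O5. On the alkene pair it puts -0.18 e on C3 and -0.04 e on C6.

Only now do we ask how high the step is. Our convention: energies are given in electronic energy at B3LYP-D3/TZVP in the gas phase, unless something else is named, and a barrier is counted from the separate reactants, each as the data set optimised it on its own. The energies are the RGD1 data set's own, at B3LYP-D3/TZVP; the set assigned the saddle point to this reaction with a trained classifier and reports no path followed from it at a DFT level; bond orders and charges are ours, at B3LYP-D3(BJ)/def2-SVP on the data set's geometries. The calculation gives a barrier of 61.2 kcal/mol in electronic energy at B3LYP-D3/TZVP in the gas phase (above the separate reactants, each as the data set optimised it on its own). On that number, the blind forecast of 45.0 kcal/mol for the barrier in electronic energy at B3LYP-D3/TZVP in the gas phase (above the separate reactants, each as the data set optimised it on its own) came out 16.2 kcal/mol too low. How do the two sides compare? The calculation gives a reaction energy of 11.9 kcal/mol in electronic energy at B3LYP-D3/TZVP in the gas phase (between the molecules of the two sides, each as the data set optimised it on its own). For the way back, opening the ring again, it gives a reverse barrier of 49.4 kcal/mol in electronic energy at B3LYP-D3/TZVP in the gas phase (above the product as the data set optimised it on its own).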